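`Fc1cc(F)cc([C:4]([C:7]2=[C:2]([CH3:5])CCC2)=[O:3])c1>>Fc1cc(F)cc(/[C:4](=[C:7]2\CCC[C:2]2=[CH2:5])[OH:3])c1`

`CC(C)[C:4]([C:7]1=[C:2]([CH3:5])CCC1)=[O:3]>>CC(C)/[C:4](=[C:7]1\CCC[C:2]1=[CH2:5])[OH:3]`

The two reactions shown share their class: either one, taken from left to right as drawn, is a [1,5] sigmatropic shift of hydrogen from a methyl group, cis to the carbonyl group, to the oxygen of an enone or enal, giving a dienol.

One swap separates the two drawings, and it is the group on C4: the 3,5-difluorophenyl member has a 3,5-difluorophenyl ring there, the isopropyl member has an isopropyl group.

Left-hand side, for either member: a five-membered carbon ring with a double bond between its ring atoms C2 and C7. C2 carries a methyl group, whose carbon is C5 and whose hydrogens include H5. C7 carries the carbonyl carbon C4, which is double-bonded to O3. So this side is an enone.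

Right-hand side, for either member: a dienol. C5 is now a methylene end, double-bonded to the ring atom C2. C7 is double-bonded to C4, which lies outside the ring, and C4 carries a hydroxyl group made up of O3 and the former H5.

Bond changes, the same in both reactions: H5-O3 is the new bond and H5-C5 is lost. C5-C2 rises to a double bond, and so does C7-C4. C2-C7 drops to a single bond, and so does C4-O3.

Now the position of the varied group. In each member, on each side, it is bonded directly to C4, so it sits on an atom whose bonds change. O3 and C7 are next to C4, and C2 and C5 lie further off.

A reaction energy is, for both members, the difference between the reactant and the product, each at its lowest located minimum, left-hand side subtracted from right-hand side; the structures of reactants and products were optimised once, in the gas phase, and both media use them; reaction energies are ranked with their signs, the more negative being the lower, and not ranked at 1.0 kcal/mol or less apart; what is compared throughout is the electronic reaction energy at B3LYP-D3(BJ)/def2-SVP.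

In the gas phase the 3,5-difluorophenyl member shows a reaction energy of 11.9 kcal/mol, the isopropyl member one of 13.4 kcal/mol, so that the 3,5-difluorophenyl member lies 1.5 kcal/mol lower.

The 3,5-difluorophenyl member has a reaction energy of 12.9 kcal/mol in a conductor-like polarizable continuum model of acetonitrile, the isopropyl member one of 14.6 kcal/mol; the two differ by 1.7 kcal/mol, with the 3,5-difluorophenyl member the lower.

The difference, the isopropyl member's reaction energy less the 3,5-difluorophenyl member's, is what a formal exchange would cost or give: the isopropyl member's reaction forwards together with the 3,5-difluorophenyl member's backwards.

The 3,5-difluorophenyl member's reaction energy shifts by +1.0 kcal/mol between the gas phase and the conductor-like model of acetonitrile; the isopropyl member's shifts by +1.2 kcal/mol; the difference between the two changes by 0.2 kcal/mol, from +1.5 kcal/mol to +1.7 kcal/mol.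

In this class, where 148 pairs of 120 reactions are counted, one reaction energy shifts by 1.1 kcal/mol and a pair's difference by 0.3 kcal/mol (median sizes); in eight pairs out of ten the difference changes by 0.7 kcal/mol at most; of 89 pairs with a lower member in the gas phase, that member is still the lower in the conductor-like model of acetonitrile in 85, the other one in none, and the call is too close in 4; the pairs counted for the class include this pair.

In the case of one more pair from this class, the difference in the conductor-like model of acetonitrile can be put equal to the one in the gas phase, a rule that is off by 0.7 kcal/mol or less eight times out of ten; the lower member stays the lower in 85 of 89 pairs that can be ranked; single reaction energies are shifted at least twice as much, 1.1 kcal/mol against 0.3 kcal/mol in the median; whether the continuum model is right in itself, these counts do not say.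

This pair: a change of 0.2 kcal/mol in the difference, within the 0.7 kcal/mol that covers eight pairs in ten; the ranking is the same both times: the 3,5-difluorophenyl member lies lower in the gas phase and in the conductor-like model of acetonitrile.

How often such an estimate holds was counted on some computed cases of the class; for further cases it may hold less often.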